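Start with what is drawn: `FC(F)(F)[C:3]([O:8][C@H:5](c1ccc(Br)cc1)[CH:9]=[CH2:7])=[NH:1]>>FC(F)(F)[C:3](=[O:8])[NH:1][CH2:7]/[CH:9]=[CH:5]\c1ccc(Br)cc1`. C3 carries the trifluoromethyl group, a double bond to N1 and a single bond to O8. C5 carries a bromophenyl ring and is bonded to O8 and C9. C9 is double-bonded to C7, a methylene end. The step drawn here, read from left to right, is a [3,3]-sigmatropic rearrangement of an allylic imidate to an amide (the Overman type).

The new bond N1-C7 forms and O8-C5 breaks. C3-O8 rises to a double bond, N1-C3 drops to a single bond, C5-C9 rises to a double bond and C9-C7 drops to a single bond. These six atoms, N1, C3, O8, C5, C9 and C7, form the ring at the transition state, and its shape is a chair.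

From the structures, the forecaster reasoned that the aryl ring on C5 would stabilise positive charge there, and that the trifluoromethyl group would make the imidate part a good leaving group. The forecaster pictured negative charge gathering on N1 and O8. The breaking bond O8-C5 should therefore stretch ahead of the forming bond N1-C7. The step should still be a single event with no intermediate, so the path should run in one stage. The forecaster judged that breaking a full carbon-oxygen bond before much new bonding appears would keep the saddle near the middle of the path. The forecaster reasoned that the aryl and trifluoromethyl groups would activate the step, and it guessed a figure for the barrier from that.

Now the path itself. Energies are given in electronic energy at B3LYP-D3(BJ)/def2-SVP in the gas phase and a barrier is counted from the minimum at the reactant end of the path, unless something else is named. The charges are IAO charges and the bond orders are of Wiberg's kind, in the IAO basis. The bonds to look at are O8-C5 and N1-C7: the point at 24% of the stretch of the path in which the bonds change has an electronic energy at B3LYP-D3(BJ)/def2-SVP in the gas phase of 26.2 kcal/mol above the minimum at the reactant end of the path, with 2.51 Å for N1-C7 (bond order 0.10), 1.84 Å for O8-C5 (0.53).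

Where does the transition state lie? 42% of the stretch of the path in which the bonds change lies before the transition state. The blind forecast that the transition state would be central holds: the two forming and breaking bonds have made 44% of their change in bond order at the transition state, on average: by that measure (under 40% early, over 60% late) it is central; where it lies on the way, in per cent of the stretch, is another measure.

How high is the saddle? The calculation gives a 35.8 kcal/mol barrier above the minimum at the reactant end of the path, in electronic energy at ωB97M-V/def2-TZVP//B3LYP-D3(BJ)/def2-SVP in the gas phase. The path's own energies give a 28.6 kcal/mol barrier above the minimum at the reactant end of the path, in electronic energy at B3LYP-D3(BJ)/def2-SVP in the gas phase. The blind forecast of 27.0 kcal/mol for the barrier in electronic energy above the minimum at the reactant end of the path at B3LYP-D3(BJ)/def2-SVP in the gas phase turned out 1.6 kcal/mol too low, which counts as a hit.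

Do the two bonds change together or one after the other? The blind forecast that O8-C5 would change before N1-C7 along the path holds: along the path O8-C5 changes before N1-C7. In numbers, O8-C5 has made half of its change by 32% of the stretch of the path in which the bonds change, and N1-C7 has made half of its change by 62% of that stretch. The blind forecast that the path would run in one stage holds: the path runs in one stage.

Then come N1-C7 and O8-C5 once more: the point at 77% of the stretch of the path in which the bonds change has an electronic energy at B3LYP-D3(BJ)/def2-SVP in the gas phase of 16.8 kcal/mol above the minimum at the reactant end of the path, with 1.85 Å for N1-C7 (bond order 0.70), 2.36 Å for O8-C5 (0.07). At 77% of that stretch the path is not yet at its end: the energy there lies 38.7 kcal/mol above the minimum at the product end of the path. The step has a reaction energy of -21.9 kcal/mol between the minima at the two ends of the path, in electronic energy at B3LYP-D3(BJ)/def2-SVP in the gas phase.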